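`c1ccc([N-:3][N+:7]#[CH:9])cc1.C[C:1]#[C:5]C(F)(F)F`

Both reactions start from the same molecule, `c1ccc([N-:3][N+:7]#[CH:9])cc1`, with the phenyl ring on N3, N7 in the middle of the chain and the terminal hydrogen on C9. Both partners hold a carbon-carbon triple bond with a methyl group on C1. The first member runs as `c1ccc([N-:3][N+:7]#[CH:9])cc1.C[C:1]#[C:5]C(F)(F)F>>C[c:1]1[cH:9][n:7][n:3](-c2ccccc2)[c:5]1C(F)(F)F`, and in both reactions C9-C1 forms and N3-C5 forms. The product in each case is drawn with a new ring of five atoms.

One thing differs, the group on C5: `C[C:1]#[C:5]C(F)(F)F` carries a trifluoromethyl group there and `CS[C:5]#[C:1]C` a methylthio group. That group stands directly on a reacting atom, and C1 lies next to it. How high is the barrier for each member? How far has each new bond come at the transition state, and what charge sits on the carbons of the former triple bond?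

For the energies, unless the sentence names something else, read every energy as electronic energy at ωB97M-V/def2-TZVP on geometries from B3LYP-D3(BJ)/def2-SVP in the gas phase and every barrier as measured from the separated molecules. In the calculation, from the trifluoromethyl member to the methylthio member the barrier in electronic energy above the separated molecules at ωB97M-V/def2-TZVP//B3LYP-D3(BJ)/def2-SVP in the gas phase goes up by 1.4 kcal/mol, from 8.0 kcal/mol to 9.4 kcal/mol. For comparison, the barrier in electronic energy above the separated molecules at B3LYP-D3(BJ)/def2-SVP in the gas phase for the methylthio member, 5.3 kcal/mol, is higher than that for the trifluoromethyl member, 3.9 kcal/mol.

For the structures at the saddle points, charges are IAO charges and bond orders are Wiberg bond orders in the IAO basis, at B3LYP-D3(BJ)/def2-SVP. The reacting atoms form a ring of five atoms in each member, and as for the place on the path, the transition state is early in both members. The varied group stands on C5. The bond to ask about is therefore N3-C5, and then C9-C1. How do the two compare within one member? Here the calculation finds that C9-C1 and N3-C5 are about equally far along at the transition state of the trifluoromethyl member. Across the pair, the two members are about the same in the share of its change in bond order that C9-C1 has made and the share of its change in bond order that N3-C5 has made, all at the transition state. At the end of the step, the reaction energy in electronic energy between the separate, relaxed molecules of the two sides at ωB97M-V/def2-TZVP//B3LYP-D3(BJ)/def2-SVP in the gas phase for the trifluoromethyl member, -107.9 kcal/mol, and that for the methylthio member, -106.9 kcal/mol, are about the same.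

Now the charges. At C5, the carbon that bears the group, the charge on C5 at the transition state of the methylthio member, -0.23 e, is more negative than that at the transition state of the trifluoromethyl member, -0.13 e. At its neighbour, the charge on C1 at the transition state of the trifluoromethyl member, 0.01 e, is more positive than that at the transition state of the methylthio member, -0.08 e. The atoms that bond to these carbons carry charges as well: the trifluoromethyl member has C9 with a charge of -0.15 e at the transition state of the trifluoromethyl member and N3 with a charge of -0.17 e. The methylthio member shows C9 with a charge of -0.13 e at the transition state of the methylthio member and N3 with a charge of -0.19 e.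

Does the charge on C1 go along with the barrier here?

In this pair the lower barrier in electronic energy above the separated molecules at ωB97M-V/def2-TZVP//B3LYP-D3(BJ)/def2-SVP in the gas phase goes with the more positive charge on C1 at the transition state.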